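The diene `C[C:9]1=[CH:8][CH:4]=[CH:1]C1` is a five-membered ring that carries a methyl group on C9, one end of its conjugated carbon chain; the other end, C1, bears only hydrogen. In the alkene `[CH2:5]=[CH:6]C(N)=O` the amide group sits on C6, while C5 is an unsubstituted methylene end. The labelled reaction is `C[C:9]1=[CH:8][CH:4]=[CH:1]C1.NC(=O)[CH:6]=[CH2:5]>>C[C@:9]12C[C@H:1]([CH:4]=[CH:8]1)[CH2:5][C@H:6]2C(N)=O`. Two bonds form, C9-C6 and C1-C5. C9-C8 and C4-C1 each drop to a single bond, C8-C4 rises to a double bond, and C6-C5 drops to a single bond. The product is bicyclic, with a quaternary carbon at C9. The saddle point treated here has the exo shape, with the acrylamide s-cis and the reacting atoms in a ring of six atoms.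

The forecaster reasoned that the amide group lowers the accepting orbital of the alkene, and that the methyl group pushes electron density into the diene. It reasoned that such a pair should be reasonably well matched, so the barrier should be neither low nor high. For the reaction energy, the forecaster argued that trading two pi bonds for two sigma bonds should be strongly favourable. It thought that the new quaternary carbon and the bridged frame would take back part of that.

Before any energy, the convention: barriers are counted from the separated molecules; unless something else is named they are given in electronic energy, in the gas phase, at ωB97M-V/def2-TZVP//B3LYP-D3(BJ)/def2-SVP. On these terms the calculation gives a 12.2 kcal/mol barrier in electronic energy above the separated molecules at ωB97M-V/def2-TZVP//B3LYP-D3(BJ)/def2-SVP in the gas phase. The blind forecast of 18.0 kcal/mol for the barrier in electronic energy above the separated molecules at ωB97M-V/def2-TZVP//B3LYP-D3(BJ)/def2-SVP in the gas phase came out 5.8 kcal/mol too high. For the whole step it finds a -30.8 kcal/mol reaction energy in electronic energy between the separate, relaxed molecules of the two sides at ωB97M-V/def2-TZVP//B3LYP-D3(BJ)/def2-SVP in the gas phase. As to that quantity, the blind forecast of -27.0 kcal/mol for the reaction energy in electronic energy between the separate, relaxed molecules of the two sides at ωB97M-V/def2-TZVP//B3LYP-D3(BJ)/def2-SVP in the gas phase came out 3.8 kcal/mol too high.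

The same saddle point can also be counted from the complex that diene and alkene form, which yields a 17.3 kcal/mol barrier in electronic energy above the complex of the two partners at ωB97M-V/def2-TZVP//B3LYP-D3(BJ)/def2-SVP in the gas phase. At the level of the geometries, counted from the complex of the two partners the barrier in electronic energy at B3LYP-D3(BJ)/def2-SVP in the gas phase is 7.9 kcal/mol higher than counted from the separated molecules. One caution: in a basis of this size each partner borrows the other's basis functions once the two are close, which lowers the complex and the transition state by a few kcal/mol against the separated molecules (basis-set superposition).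

The level is the next variable: keeping the structures of the saddle point and of the minima on both sides as B3LYP-D3(BJ)/def2-SVP gave them, the barrier in electronic energy above the separated molecules in the gas phase is 5.9 kcal/mol at B3LYP-D3(BJ)/def2-SVP, 9.5 kcal/mol at M06-2X/6-311+G(d,p), 11.5 kcal/mol at M06-2X/def2-TZVP, 6.6 kcal/mol at PBE0-D3(BJ)/def2-TZVP and 12.2 kcal/mol at ωB97M-V/def2-TZVP. Against the geometry's own level, going from B3LYP-D3(BJ)/def2-SVP to M06-2X/def2-TZVP//B3LYP-D3(BJ)/def2-SVP, in electronic energy in the gas phase, raises the barrier, counted from the separated molecules, by 5.5 kcal/mol. By the same reference, going from B3LYP-D3(BJ)/def2-SVP to PBE0-D3(BJ)/def2-TZVP//B3LYP-D3(BJ)/def2-SVP, in electronic energy in the gas phase, moves the barrier, counted from the separated molecules, by 0.7 kcal/mol, which counts as about the same.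

The continuum media come last. For toluene, going from the gas phase to the SMD (solvation model based on density) continuum model of toluene at B3LYP-D3(BJ)/def2-SVP, in electronic energy, raises the barrier, counted from the separated molecules, by 2.0 kcal/mol. For acetonitrile, going from the gas phase to the SMD (solvation model based on density) continuum model of acetonitrile at B3LYP-D3(BJ)/def2-SVP, in electronic energy, raises the barrier, counted from the separated molecules, by 2.8 kcal/mol.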